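Look at what is drawn: `N[C:3](O)=[CH2:5].C[NH:4][CH2:9]C>>C/[N:4]=[CH:9]/C.N[CH:3](O)[CH3:5]`. What sits on the reacting atoms? C3 carries an amino group and a hydroxyl group and is double-bonded to C5, a methylene end with no heteroatom on it. In the other partner, N4 carries H4 and a methyl group, and it is joined to C9, which carries H9 and a methyl group of its own.

What has to change? Two bonds form, C3-H9 and C5-H4. Two break, H9-C9 and H4-N4. So H4 passes from N4 to C5 and H9 passes from C9 to C3, while C9-N4 rises to a double bond and C3-C5 drops to a single bond. At the transition state the reacting atoms form a ring of six atoms.

What should those groups do? The forecaster reasoned that C5 would take up H4 as a proton. It argued that the amino and hydroxyl groups on C3 would push C5 into that role and, mistakenly, that H4 would be the most acidic hydrogen present; the hydroxyl hydrogen is in fact more acidic. The forecaster expected H4-N4 to stretch well before C5-H4 had formed. It reasoned that the resulting polarisation would then pull H9 off C9 as a hydride. The forecaster pictured a path in two stages with a proton transfer and then a hydride transfer. It argued that a stabilised cationic centre at C3 would ease the barrier and that two strong bonds to break would keep it up. The forecaster expected a central transition state.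

Now to the calculation. The level is B3LYP-D3(BJ)/def2-SVP in the gas phase and the energies are given in electronic energy, unless something else is named; a barrier is counted from the complex of the two partners. The bond orders are of Wiberg's kind, in the IAO basis. Look at the four bonds to H4 and H9. 24% into the stretch of the path in which the bonds change, the electronic energy at B3LYP-D3(BJ)/def2-SVP in the gas phase stands at 37.3 kcal/mol above the complex of the two partners; C3-H9 is 1.78 Å long (bond order 0.10), C5-H4 is 1.48 Å long (0.34), H9-C9 is 1.13 Å long (0.83), H4-N4 is 1.26 Å long (0.58).

Where does the transition state lie? The transition state comes at 41% of the stretch of the path in which the bonds change. The blind forecast that the transition state would be central holds: judged by how far the bond changes have come, the transition state is central. At that saddle point you meet a barrier of 46.3 kcal/mol in electronic energy above the complex of the two partners at B3LYP-D3(BJ)/def2-SVP in the gas phase. Beside it stands a barrier of 54.6 kcal/mol in electronic energy above the complex of the two partners at ωB97M-V/def2-TZVP//B3LYP-D3(BJ)/def2-SVP in the gas phase. The blind forecast of 33.0 kcal/mol for the barrier in electronic energy above the complex of the two partners at B3LYP-D3(BJ)/def2-SVP in the gas phase lies 13.3 kcal/mol under the calculated value.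

Now take H9, between C9 and C3, with the other three bonds in view. 51% into the stretch of the path in which the bonds change, the electronic energy at B3LYP-D3(BJ)/def2-SVP in the gas phase stands at 44.3 kcal/mol above the complex of the two partners; C3-H9 is 1.45 Å long (bond order 0.43), C5-H4 is 1.15 Å long (0.78), H9-C9 is 1.34 Å long (0.48), H4-N4 is 1.67 Å long (0.16). The point at 51% of that stretch is not the path's end: its energy stands 40.3 kcal/mol above the minimum at the product end of the path. The calculation gives a reaction energy of 4.0 kcal/mol in electronic energy between the minima at the two ends of the path at B3LYP-D3(BJ)/def2-SVP in the gas phase.

Do the bonds change together or one after the other? Along the path C5-H4 changes before C3-H9, and along the path H9-C9 lags behind H4-N4. The blind forecast that the path would run in two stages does not hold: along the path the bonds change in one stage. On the sequence at H4, the forecast that H4-N4 would change before C5-H4 along the path stays open: the calculation does not settle it.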